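Look at the two molecules on the board before anything else: `C[C:3]1=[CH:4][CH:5]=[CH:7]C1.COC(=O)C[CH:8]=[O:9]>>COC(=O)C[C@@H:8]1[C@:3]2(C)C[C@@H:7]([CH:5]=[CH:4]2)[O:9]1`. What sits on the reacting atoms? C3 carries a methyl group, and a ring methylene joins C3 to C7. C8 is the aldehyde carbon, O9 is its oxygen, and next to C8 stands a methylene that leads to the ester group. Now you can read off the changes. C3-C8 forms and C7-O9 forms. C4-C5 rises to a double bond. C3-C4 drops to a single bond, C5-C7 drops to a single bond and C8-O9 drops to a single bond. The step drawn here, read from left to right, is a hetero-Diels-Alder reaction of a diene with a heterodienophile. At the transition state the reacting atoms form a ring of six atoms, and the shape is exo.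

How hard should this be, judged from the structures alone? One would expect a carbonyl group to be a weak partner for a hydrocarbon diene. The forecaster reasoned that an ester group one methylene away from C8 should give little activation. The methyl group on C3 should help a little, but building a quaternary centre there should cost energy. The forecaster concluded that the cost should outweigh the help. For the overall energy, the forecaster reasoned that turning a strong carbonyl pi bond into a carbon-oxygen single bond should pay only moderately. It thought the bicyclic ring should give some of that gain back. The step should still release energy, though less than an all-carbon cycloaddition of the same diene would.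

So how high is the climb? Fix your terms: the level is ωB97M-V/def2-TZVP//B3LYP-D3(BJ)/def2-SVP in the gas phase, the energies are given in electronic energy and a barrier is counted from the separated molecules, unless something else is named. The calculation finds a 21.9 kcal/mol barrier in electronic energy above the separated molecules at ωB97M-V/def2-TZVP//B3LYP-D3(BJ)/def2-SVP in the gas phase. The blind forecast of 28.0 kcal/mol for the barrier in electronic energy above the separated molecules at ωB97M-V/def2-TZVP//B3LYP-D3(BJ)/def2-SVP in the gas phase lies 6.1 kcal/mol over the calculated value.

Now ask where you start counting. What if the two partners settle into a complex beforehand? Then you are looking at a 28.0 kcal/mol barrier in electronic energy above the complex of the two partners at ωB97M-V/def2-TZVP//B3LYP-D3(BJ)/def2-SVP in the gas phase. How far apart do the two zeros lie for the method that made the geometries? Counted from the complex of the two partners the barrier in electronic energy at B3LYP-D3(BJ)/def2-SVP in the gas phase is 8.1 kcal/mol higher than counted from the separated molecules. Keep basis-set superposition in mind: with a double-zeta basis, partners that sit close use each other's basis functions, so the complex and the saddle point both come out a few kcal/mol too low relative to the separated molecules.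

Next, hold the structures still and turn to the method. Level after level on the same structures (the saddle point and the minima on both sides, from B3LYP-D3(BJ)/def2-SVP), the barrier in electronic energy above the separated molecules in the gas phase reads 18.5 kcal/mol at B3LYP-D3(BJ)/def2-SVP, 21.2 kcal/mol at M06-2X/6-311+G(d,p), 19.5 kcal/mol at M06-2X/6-31G(d), 16.0 kcal/mol at PBE0-D3(BJ)/def2-SVP and 21.9 kcal/mol at ωB97M-V/def2-TZVP. Take two of those moves one at a time. From B3LYP-D3(BJ)/def2-SVP to M06-2X/6-311+G(d,p)//B3LYP-D3(BJ)/def2-SVP the barrier, counted from the separated molecules, rises by 2.7 kcal/mol; both barriers are in electronic energy in the gas phase. In the other direction, from B3LYP-D3(BJ)/def2-SVP to PBE0-D3(BJ)/def2-SVP//B3LYP-D3(BJ)/def2-SVP the barrier, counted from the separated molecules, falls by 2.5 kcal/mol; both barriers are in electronic energy in the gas phase.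

Where does the step lead? The path ends with a reaction energy of -6.5 kcal/mol in electronic energy between the minima at the two ends of the path at ωB97M-V/def2-TZVP//B3LYP-D3(BJ)/def2-SVP in the gas phase. The geometry method has a reaction energy of -1.5 kcal/mol in electronic energy between the minima at the two ends of the path at B3LYP-D3(BJ)/def2-SVP in the gas phase. The two free sides show a reaction energy of -13.5 kcal/mol in electronic energy between the separate, relaxed molecules of the two sides at ωB97M-V/def2-TZVP//B3LYP-D3(BJ)/def2-SVP in the gas phase. The blind forecast of -11.0 kcal/mol for the reaction energy in electronic energy between the separate, relaxed molecules of the two sides at ωB97M-V/def2-TZVP//B3LYP-D3(BJ)/def2-SVP in the gas phase lies 2.5 kcal/mol over the calculated value.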